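`C[N-:4][N+:3]#[C:1]C(F)(F)F.C=[C:7]=[CH2:6]`

Five atoms make up the ring in which the bonds change at the saddle point: C1, N3, N4, C7 and C6. What does each molecule bring to it? The first, `C[N-:4][N+:3]#[C:1]C(F)(F)F`, supplies the chain C1, N3, N4. C1 carries the trifluoromethyl group, N4 carries a methyl group and the formal negative charge, and N3 between them carries the formal positive charge. The second, `C=[C:7]=[CH2:6]`, supplies its central carbon C7 and one methylene end, C6; the other methylene end stays outside the reacting atoms.

Which bonds must change to reach `C=[C:7]1[N:4](C)[N:3]=[C:1](C(F)(F)F)[CH2:6]1`? C1-C6 forms and N4-C7 forms, two new bonds. The triple bond C1-N3 becomes a double bond as drawn, and C6-C7 drops to a single bond. The formal charges on N3 and N4 are gone in the product, and the untouched double bond at C7 remains as a methylene group outside the new ring.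

How high is the saddle point between the two sides? Before any number can be read, one has to know what it refers to: the level is B3LYP-D3(BJ)/def2-SVP in the gas phase and the energies are given in electronic energy, unless something else is named; a barrier is counted from the separated molecules. The saddle point and the minima were optimised there; all further levels are single points on those structures. How far does the barrier depend on the level that evaluates it?

The starting figure is a barrier in electronic energy above the separated molecules at B3LYP-D3(BJ)/def2-SVP in the gas phase that comes to 4.9 kcal/mol. What remains when the dispersion term is left away? The computation then yields a barrier in electronic energy above the separated molecules at B3LYP/def2-SVP//B3LYP-D3(BJ)/def2-SVP in the gas phase that comes to 10.6 kcal/mol. What comes of a second basis set under the same name? There the result is a barrier in electronic energy above the separated molecules at B3LYP-D3(BJ)/def2-TZVP//B3LYP-D3(BJ)/def2-SVP in the gas phase that comes to 8.2 kcal/mol. Next in the series stands a barrier in electronic energy above the separated molecules at M06-2X/def2-TZVP//B3LYP-D3(BJ)/def2-SVP in the gas phase that comes to 11.4 kcal/mol. After it comes a barrier in electronic energy above the separated molecules at ωB97M-V/def2-TZVP//B3LYP-D3(BJ)/def2-SVP in the gas phase that comes to 9.9 kcal/mol. The series closes with a barrier in electronic energy above the separated molecules at ωB97X-D/def2-TZVP//B3LYP-D3(BJ)/def2-SVP in the gas phase that comes to 11.0 kcal/mol.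

What of the other side of the saddle point? The geometry's own level has a -88.1 kcal/mol reaction energy in electronic energy between the separate, relaxed molecules of the two sides at B3LYP-D3(BJ)/def2-SVP in the gas phase. For contrast, one of the single points finds a -79.5 kcal/mol reaction energy in electronic energy between the separate, relaxed molecules of the two sides at B3LYP-D3(BJ)/def2-TZVP//B3LYP-D3(BJ)/def2-SVP in the gas phase.

Now the shifts, in the same order. As for the dispersion term, at B3LYP-D3(BJ)/def2-SVP, in electronic energy, the D3(BJ) dispersion term lowers the barrier, counted from the separated molecules, by 5.7 kcal/mol. In electronic energy in the gas phase, the change from B3LYP-D3(BJ)/def2-SVP to B3LYP-D3(BJ)/def2-TZVP//B3LYP-D3(BJ)/def2-SVP raises the barrier, counted from the separated molecules, by 3.3 kcal/mol. In electronic energy in the gas phase, the change from B3LYP-D3(BJ)/def2-SVP to M06-2X/def2-TZVP//B3LYP-D3(BJ)/def2-SVP raises the barrier, counted from the separated molecules, by 6.5 kcal/mol. In electronic energy in the gas phase, the change from B3LYP-D3(BJ)/def2-SVP to ωB97M-V/def2-TZVP//B3LYP-D3(BJ)/def2-SVP raises the barrier, counted from the separated molecules, by 5.0 kcal/mol. In electronic energy in the gas phase, the change from B3LYP-D3(BJ)/def2-SVP to ωB97X-D/def2-TZVP//B3LYP-D3(BJ)/def2-SVP raises the barrier, counted from the separated molecules, by 6.1 kcal/mol. Outside that comparison, ωB97M-V/def2-TZVP, which benchmarks usually find more accurate, gives this step a reaction energy of -90.0 kcal/mol on the same geometries.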